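`C[O:7][C:9](C)(C)[CH:8](N)[CH2:5]N`

Forming C9-C5 and C8-O7 and breaking C8-C5 and C9-O7 is the whole of the step `C[O:7][C:9](C)(C)[CH:8](N)[CH2:5]N>>C[O:7][CH:8](N)[C:9](C)(C)[CH2:5]N`: how high is its barrier, and what margin belongs on a further step of its class? The bonds that change in this step: a carbon-carbon bond forms, a carbon-oxygen bond forms, a carbon-carbon bond breaks and a carbon-oxygen bond breaks; the members of its class, steps that start from one molecule, drawn from two public data sets and recomputed here, share this pattern. The sorting looks at the changing bonds and at which of them share an atom, at nothing beyond in the molecule; the members hold up to 10 non-hydrogen atoms.

The reactant `C[O:7][C:9](C)(C)[CH:8](N)[CH2:5]N` is an open-chain, uncharged ether that also carries two primary amino groups, with no ring anywhere in it. O7 is the ether oxygen, with a methyl group on one side and C9 on the other. C9 bears no hydrogen: its four neighbours are O7, two methyl groups and C8. C8 bears one hydrogen and one amino group, and it is bonded to C9 and to C5. C5 is a methylene carbon with the second amino group, so the two amino groups stand on neighbouring carbons. C9-O7 is the ether bond that breaks, and C8-C5 is the bond between the two amine carbons that breaks. At the saddle point O7, C9, C5 and C8 make up a ring of four atoms. In the product `C[O:7][CH:8](N)[C:9](C)(C)[CH2:5]N` the new bonds are C8-O7 and C9-C5: C8 now bears the methoxy group beside its hydrogen and amino group, one carbon with oxygen and nitrogen on it, and C9 now bears the methylene carbon C5 beside its two methyl groups, with no oxygen on it.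

Both barriers count from the minimum at the reactant end of the path, at B3LYP-D3(BJ)/def2-SVP, with geometries and harmonic frequencies of that level, as an ideal gas at 298.15 K and 1 atm; in this class one molecule passes through the saddle point. From electronic to Gibbs free energy a barrier adds three changes: zero-point energy, thermal enthalpy, and entropy times minus the temperature. For this step the calculation gives 73.8 kcal/mol in electronic energy and 68.0 kcal/mol in free energy: its correction is -5.8 kcal/mol. A lone molecule gives up neither its translation nor much of its rotation on the way up, so the entropy term stays small: -1.5 kcal/mol. The class is counted over 92 steps: their median correction is -4.9 kcal/mol, and four in five of them fall between -6.5 kcal/mol and -2.4 kcal/mol; the step told here lies inside that range. With 4.9 kcal/mol taken off, the electronic barrier met the barrier in free energy within 2.5 kcal/mol in at least four of five counted steps; the same serves for a further step of the class. Here: 68.9 kcal/mol with the median correction, 68.0 kcal/mol by the calculation: 0.9 kcal/mol apart, inside the margin.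

How often such an estimate holds was counted on some computed cases of the class; for further cases it may hold less often.

On the same geometries the more reliable ωB97M-V/def2-TZVP gives this step an electronic barrier of 82.7 kcal/mol.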